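How high is the barrier for this ring to lose sulfur dioxide, and which of the numbers quoted for it deserves the name?

Begin with the ring itself, the left side of `N#CC[C@@H:5]1[CH:7]=[CH:6][CH2:3][S@@:9](=O)[O:4]1>>N#CC/[CH:5]=[CH:7]/[CH:6]=[CH2:3].O=[S:9]=[O:4]`. C5 carries the cyanomethyl group and the ring oxygen O4. C3 is a methylene bound to S9, and S9 also bears a doubly bound oxygen. C7 and C6 share the ring's double bond, with C7 attached to C5 and C6 attached to C3. The step drawn here, read from left to right, is a retro-hetero-Diels-Alder loss of sulfur dioxide from a sultine to a diene.

Reading across the arrow, C3-S9 and C5-O4 break. C3-C6 rises to a double bond, C7-C5 rises to a double bond, O4-S9 rises to a double bond, and C6-C7 drops to a single bond.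

What would one expect from these structures? The forecaster reasoned that the sulfur-carbon bond was poor. A ring like this should be fragile, since the products would gain a conjugated diene and a very stable small molecule. The forecaster thought the cyanomethyl group would neither help nor hinder much. It expected a genuine barrier all the same. On the energy of the whole step, the forecaster reasoned that two sigma bonds lost against two pi bonds gained would leave the products uphill. Conjugation in the new diene should keep that cost down.

Now for the calculation, whose convention comes first: unless something else is named, an energy here is an electronic energy at ωB97M-V/def2-TZVP on geometries from B3LYP-D3(BJ)/def2-SVP in the gas phase, and a barrier is counted from the reactant at its lowest located minimum. The saddle point then stands at a 27.0 kcal/mol barrier in electronic energy above the reactant at its lowest located minimum at ωB97M-V/def2-TZVP//B3LYP-D3(BJ)/def2-SVP in the gas phase. On that height, the blind forecast of 22.0 kcal/mol for the barrier in electronic energy above the reactant at its lowest located minimum at ωB97M-V/def2-TZVP//B3LYP-D3(BJ)/def2-SVP in the gas phase came out 5.0 kcal/mol too low.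

This bare electronic figure is only the first kind of energy. Vibrations enter next, and the calculation has a 25.2 kcal/mol barrier in electronic energy with zero-point energy above the reactant at its lowest located minimum at ωB97M-V/def2-TZVP//B3LYP-D3(BJ)/def2-SVP in the gas phase. The enthalpy of activation is the heat content of the saddle point minus that of the reactant, with vibrational energy and thermal motion included. For that quantity we have a 25.5 kcal/mol barrier in enthalpy above the reactant at its lowest located minimum at ωB97M-V/def2-TZVP//B3LYP-D3(BJ)/def2-SVP in the gas phase. Free energy with its own treatment of the low modes comes next, as a 24.9 kcal/mol barrier in free energy (low modes after Grimme, 1 atm) above the reactant at its lowest located minimum at ωB97M-V/def2-TZVP//B3LYP-D3(BJ)/def2-SVP in the gas phase.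

Now keep the geometries and change the level: on the geometries optimised at B3LYP-D3(BJ)/def2-SVP, the saddle point's and those of the minima on both sides, the barrier in electronic energy above the reactant at its lowest located minimum in the gas phase comes to 21.2 kcal/mol at B3LYP-D3(BJ)/def2-SVP, 20.3 kcal/mol at B3LYP-D3(BJ)/6-31G(d), 29.6 kcal/mol at ωB97X-D/def2-SVP, 25.5 kcal/mol at ωB97X-D/def2-TZVP and 27.0 kcal/mol at ωB97M-V/def2-TZVP.

Solvent comes last, first the polar one: going from the gas phase to the SMD (solvation model based on density) continuum model of acetonitrile at B3LYP-D3(BJ)/def2-SVP, in electronic energy, moves the barrier, counted from the reactant at its lowest located minimum, by 0.7 kcal/mol, which counts as about the same. The second solvent comes next: going from the gas phase to the SMD (solvation model based on density) continuum model of toluene at B3LYP-D3(BJ)/def2-SVP, in electronic energy, moves the barrier, counted from the reactant at its lowest located minimum, by 0.3 kcal/mol, which counts as about the same.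

That leaves the place where the step leads. The path ends at a reaction energy in electronic energy between the minima at the two ends of the path at ωB97M-V/def2-TZVP//B3LYP-D3(BJ)/def2-SVP in the gas phase that comes to 7.5 kcal/mol. The two products give a reaction energy in electronic energy between the separate, relaxed molecules of the two sides at ωB97M-V/def2-TZVP//B3LYP-D3(BJ)/def2-SVP in the gas phase that comes to 9.2 kcal/mol. The blind forecast of 6.0 kcal/mol for the reaction energy in electronic energy between the separate, relaxed molecules of the two sides at ωB97M-V/def2-TZVP//B3LYP-D3(BJ)/def2-SVP in the gas phase came out 3.2 kcal/mol too low.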